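Both paths start from the same two molecules, `[N-:5]=[N+:4]=[O:3]` and `COC(=O)[C:8](OC(C)=O)=[CH2:9]`. The former is an open chain of three atoms, N5, N4 and O3, with N4 in the middle. The latter has a double bond between C8 and C9: C8 bears the ester group and the acetoxy group, and C9 is a methylene end. Each path joins the two ends of the chain to the two ends of that double bond, and each drawn product is a ring of five atoms. In both drawn products, O3-N4 and C8-C9 each drop to a single bond. Both transition states also share one shape: the reacting atoms form a ring of five atoms, and the carbonyl group of the methyl ester is s-cis to the C8-C9 double bond.

The fork lies in which end of the chain meets which carbon. On the substituted carbon at nitrogen path, `[N-:5]=[N+:4]=[O:3].COC(=O)[C:8](OC(C)=O)=[CH2:9]>>COC(=O)[C@@:8]1(OC(C)=O)[N:5]=[N:4][O:3][CH2:9]1`, the new bonds are O3-C9 and N5-C8, and the ring is `COC(=O)[C@]1(OC(C)=O)CON=N1`. On the substituted carbon at oxygen path, `[N-:5]=[N+:4]=[O:3].COC(=O)[C:8](OC(C)=O)=[CH2:9]>>COC(=O)[C@:8]1(OC(C)=O)[O:3][N:4]=[N:5][CH2:9]1`, the new bonds are O3-C8 and N5-C9, and the ring is `COC(=O)[C@@]1(OC(C)=O)CN=NO1`. Two questions are open. How high is the barrier for each pairing, and what sets the two transition states apart?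

Bonding at the transition states comes next, and bond orders are Wiberg bond orders in the IAO basis and charges are IAO charges, at B3LYP-D3(BJ)/def2-SVP. How far has each new bond come? Take the pairing of O3 with the methylene end: O3-C9 has covered 46% of the way to its product bond order at the transition state of the substituted carbon at nitrogen path, and N5-C8 has covered 41% of the way to its product bond order. Now take the pairing of O3 with the substituted carbon: O3-C8 has covered 27% of the way to its product bond order at the transition state of the substituted carbon at oxygen path, and N5-C9 has covered 51% of the way to its product bond order.

How high do these two structures stand? For the energies, energies are given in electronic energy at ωB97M-V/def2-TZVP//B3LYP-D3(BJ)/def2-SVP in the gas phase, unless something else is named, and a barrier is counted from the separated molecules. Set the two transition states side by side, and from the substituted carbon at nitrogen path to the substituted carbon at oxygen path the barrier in electronic energy above the separated molecules at ωB97M-V/def2-TZVP//B3LYP-D3(BJ)/def2-SVP in the gas phase goes down by 1.2 kcal/mol, from 31.2 kcal/mol to 30.0 kcal/mol. On these barriers, the substituted carbon at oxygen path is favoured over the substituted carbon at nitrogen path, of the paths computed. Beside these stands a second comparison, in which the barrier in electronic energy above the separated molecules at B3LYP-D3(BJ)/def2-SVP in the gas phase on the substituted carbon at oxygen path, 23.7 kcal/mol, is lower than that on the substituted carbon at nitrogen path, 26.4 kcal/mol.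

How do the two drawn rings stand against the starting molecules? In the calculation, the reaction energy in electronic energy between the separate, relaxed molecules of the two sides at ωB97M-V/def2-TZVP//B3LYP-D3(BJ)/def2-SVP in the gas phase on the substituted carbon at nitrogen path, -9.6 kcal/mol, is higher than that on the substituted carbon at oxygen path, -14.6 kcal/mol.

Now to what sets the transition states apart. Where on its path does each one lie? The transition state of the substituted carbon at nitrogen path is central, and the transition state of the substituted carbon at oxygen path is early. Which new bond has come further within the second of them? N5-C9 is further along than O3-C8 at the transition state of the substituted carbon at oxygen path.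

How is charge spread over the reacting atoms? Look at the two carbons. The pairing of O3 with the methylene end has a charge of 0.13 e on C8 at the transition state of the substituted carbon at nitrogen path and a charge of -0.20 e on C9. The pairing of O3 with the substituted carbon has a charge of 0.18 e on C8 at the transition state of the substituted carbon at oxygen path and a charge of -0.26 e on C9. At the nitrogen end of the chain, the charge on N5 at the transition state of the substituted carbon at oxygen path, -0.13 e, is more positive than that at the transition state of the substituted carbon at nitrogen path, -0.17 e. At the oxygen end, the charge on O3 at the transition state of the substituted carbon at nitrogen path, -0.24 e, is more positive than that at the transition state of the substituted carbon at oxygen path, -0.30 e.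

Does the charge on O3 at the transition state go along with the barrier here?

In this pair the lower barrier in electronic energy above the separated molecules at ωB97M-V/def2-TZVP//B3LYP-D3(BJ)/def2-SVP in the gas phase goes with the more negative charge on O3 at the transition state.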